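What has to be made and broken in `C/[N+:8]([O-:1])=[CH:6]/C1CC1.N#C[C:3]#[C:5]C#N>>C[N:8]1[O:1][C:5](C#N)=[C:3](C#N)[C@H:6]1C1CC1`, given the new bonds C6-C3 and O1-C5, and what does each molecule look like on both sides?

The step drawn here, read from left to right, is a 1,3-dipolar cycloaddition of a nitrone to an alkyne.

Take the left side of the drawing. The nitrone carries a formal positive charge on N8 and a formal negative charge on O1, and O1 is bonded to N8 alone. N8 also bears a methyl group and is double-bonded to C6, which bears one hydrogen and a cyclopropyl group. In the alkyne, C3 and C5 are joined by a triple bond, and each of these two carbons carries one cyano group.

Two bonds form: C6-C3 joins the nitrone's carbon to one alkyne carbon, and O1-C5 joins the nitrone's oxygen to the other. No bond breaks outright. C6-N8 drops to a single bond, and C3-C5, triple in the alkyne, is drawn as a double bond in the product. The product is one neutral molecule with a five-membered ring, running N8, O1, C5, C3, C6 and back to N8, and the formal charges are gone from the drawing. C6 now has four different partners, namely hydrogen, the cyclopropyl group, C3 and N8, and the product is drawn with one configuration at that centre.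

All energies are electronic energies in the gas phase; reaction energies are differences between the separate, relaxed molecules of the two sides; the two levels differ in how the energy is computed, not in the structures: the geometries are those of B3LYP-D3(BJ)/def2-SVP.

From B3LYP/def2-SVP to B3LYP-D3(BJ)/def2-SVP this step's reaction energy goes from -40.0 kcal/mol to -48.4 kcal/mol: the reaction energy shifts by -8.4 kcal/mol.

Within the class, over 416 counted steps, the shift has its median at -6.9 kcal/mol; -8.7 kcal/mol to -5.4 kcal/mol holds eight of ten; this step, one of those counted, lies inside that span.

For a further step of this class, the reaction energy at B3LYP-D3(BJ)/def2-SVP is estimated as the one at B3LYP/def2-SVP less 6.9 kcal/mol, with a margin of 1.8 kcal/mol (how far that span reaches from its median); the margin is on the shift between the two levels alone, not on how accurate either level is.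

For this step the rule yields -40.0 kcal/mol less 6.9 kcal/mol, that is -46.9 kcal/mol; the calculation at B3LYP-D3(BJ)/def2-SVP has -48.4 kcal/mol, 1.5 kcal/mol away, inside the margin.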